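`C1C[N+:8]([O-:9])=[CH:5]C1.CCC[C:6]#[N:1]>>CCC[C:6]1=[N:1][C@@H:5]2CCC[N:8]2[O:9]1` is the propyl member and `C1C[N+:8]([O-:9])=[CH:5]C1.COC[C:6]#[N:1]>>COC[C:6]1=[N:1][C@H:5]2CCC[N:8]2[O:9]1` the methoxymethyl member. As drawn, from left to right, either reaction is a 1,3-dipolar cycloaddition of a nitrone to a cyano group.

Both members start from the same nitrone, `C1C[N+:8]([O-:9])=[CH:5]C1`: a five-membered ring of N8, C5 and three methylene carbons, with a double bond from C5 to N8 and with O9 attached to N8. N8 carries the formal positive charge, O9 the formal negative one, and C5 bears one hydrogen. The partner in each reaction holds a cyano group, C6 triply bonded to N1. Two bonds form: C5-N1 and O9-C6. No bond breaks outright as drawn: C5-N8 drops to a single bond, and N1-C6 drops from a triple to a double bond.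

The one group that is changed stands directly on C6, an atom that gains a bond. The propyl member has a chain of three carbons there; the methoxymethyl member has a methylene carbon joined to C6, then an ether oxygen bearing a methyl group. Each chain has three heavy atoms, and the middle one is the atom that differs. Each product is bicyclic: a new five-membered ring of C6, N1, C5, N8 and O9 shares the C5-N8 bond with the original ring. C6 retains the changed group and is double-bonded to N1, and C5 is now a stereocentre.

The zero of both barriers is the separated molecules; one set of geometries, from the gas phase, serves both media; all barriers here are electronic energies from one level, B3LYP-D3(BJ)/def2-SVP; at 1.0 kcal/mol or less a gap counts as too close to call. The barriers in the gas phase are 7.9 kcal/mol for the propyl member and 6.5 kcal/mol for the methoxymethyl member: the methoxymethyl member has the lower one, by 1.4 kcal/mol. The propyl member's barrier stands at 13.8 kcal/mol and the methoxymethyl member's at 11.8 kcal/mol in a conductor-like polarizable continuum model of acetonitrile: the two lie 2.0 kcal/mol apart, and the methoxymethyl member has the lower barrier. Set against the gas phase, the conductor-like model of acetonitrile moves the propyl member's barrier by +5.9 kcal/mol and the methoxymethyl member's by +5.3 kcal/mol; the gap, the methoxymethyl member's barrier less the propyl member's, goes from -1.4 kcal/mol to -2.0 kcal/mol: a move of 0.6 kcal/mol. With 36 pairs of 31 reactions of this class counted, by size, the median move is 4.1 kcal/mol for a barrier and 1.1 kcal/mol for a gap, and eight gaps of ten move by 2.8 kcal/mol or less; among the 26 pairs with a called gap in the gas phase the order is the same in the conductor-like model of acetonitrile for 23, the other way round for none and too close to call for 3; this pair is among those counted. As for a further pair of this class, the gap in the conductor-like model of acetonitrile is usually found within 2.8 kcal/mol of the gap in the gas phase; a single barrier is another matter: its median move, 4.1 kcal/mol, is at least twice the gap's, 1.1 kcal/mol; the 2.8 kcal/mol comes from the spread of the gaps' moves and holds nothing of the error of the continuum model. This pair's gap moves by 0.6 kcal/mol, within the 2.8 kcal/mol that eight of ten keep; and the order stands: the lower barrier is the methoxymethyl member's in the gas phase and in the conductor-like model of acetonitrile.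

How often such an estimate holds was counted on some computed cases of the class; for further cases it may hold less often.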